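Bonds to make in `C/[N+:1]([CH2-:6])=[CH:9]/[C:3](C)=O.CO[C:8](C)=[CH2:7]>>CO[C@@:8]1(C)[CH2:6][N:1](C)[C@H:9]([C:3](C)=O)[CH2:7]1`: C9-C7 and C6-C8, with none to break. As drawn, from left to right, this step is a 1,3-dipolar cycloaddition of an azomethine ylide to an alkene. The ylide `[CH2-:6]/[N+:1](C)=[CH:9]\[C:3](C)=O` has N1 at its centre, carrying a methyl group and a formal positive charge. One end of it is C6, a methylene carbon with the formal negative charge, singly bonded to N1. The other end is C9, double-bonded to N1, with one hydrogen and an acetyl group whose carbonyl carbon is C3. The alkene `[CH2:7]=[C:8](C)OC` has a terminal methylene, C7, double-bonded to C8, and C8 carries a methoxy group and a methyl group. C7-C8 drops to a single bond. The product `CO[C@:8]1(C)[CH2:7][C@@H:9]([C:3](C)=O)[N:1](C)[CH2:6]1` is a five-membered ring through N1, C6, C8, C7 and C9, with no formal charges left. N1 is now an amine nitrogen with three single bonds, and C8 and C9 are stereocentres. Electronic energies in the gas phase, barriers from the separated molecules; both levels on geometries from B3LYP-D3(BJ)/def2-SVP. 14.0 kcal/mol at M06-2X/def2-TZVP, 13.6 kcal/mol at ωB97M-V/def2-TZVP: this step's barrier moves by -0.4 kcal/mol between the two. The moves of 170 steps computed alike in its class have the median -0.3 kcal/mol; the middle eight tenths reach from -0.8 kcal/mol to +0.1 kcal/mol: this step lies inside that span. In the median the class hardly moves, by -0.3 kcal/mol: what matters is the allowance; for a next step computed alike expect the barrier at ωB97M-V/def2-TZVP within 0.5 kcal/mol of its barrier at M06-2X/def2-TZVP plus the class's median: no fewer than eight of ten counted steps lay within the allowance. Left as it stands, this step's 14.0 kcal/mol at M06-2X/def2-TZVP lies 0.4 kcal/mol from its barrier at ωB97M-V/def2-TZVP; the sum with the median is 13.7 kcal/mol, 0.1 kcal/mol the distance left: within the allowance. This step belongs to the 170 steps counted.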